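Which atoms of these two molecules end up bonded to each other, and what does the new molecule look like?

Start from what sits at the reacting atoms in `C=C/[CH:9]=[N+:8](/C)[CH2-:5].c1cncc([C:2]#[CH:1])c1>>C=C[C@@H:9]1[N:8](C)[CH2:5][C:2](c2cccnc2)=[CH:1]1`. C9 carries a vinyl group and one hydrogen, N8 a methyl group, and C5 two hydrogens; C2 carries a pyridine ring, and C1 one hydrogen. As drawn, from left to right, this step is a 1,3-dipolar cycloaddition of an azomethine ylide to an alkyne.

The left-hand molecule is the ylide, a chain of C9, N8 and C5 with a double bond between C9 and N8, a positive formal charge on N8 and a negative one on C5. Its partner is an alkyne with C1 at its open end; C2 is attached to the pyridine ring at the carbon next but one to the ring nitrogen. On the product side stands one molecule. Two new bonds are there, C9-C1 and C5-C2, and they close a ring of five atoms: one nitrogen and four carbons. No atom leaves a partner. C9-N8 drops to a single bond, and the formal charges on N8 and C5 are gone. C1-C2, a triple bond in the alkyne, is a double bond in the product. C9 now bears four different groups: a hydrogen, the vinyl group, N8 and C1. The product is drawn as one of its two mirror forms.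

Both levels are run on one set of geometries, from B3LYP-D3(BJ)/def2-SVP; by reaction energy is meant the difference between the separate, relaxed molecules of the two sides; the energies are electronic, in the gas phase. At B3LYP-D3(BJ)/def2-SVP this step's reaction energy is -77.7 kcal/mol; at B3LYP-D3(BJ)/def2-TZVP it is -70.5 kcal/mol; that is a shift of +7.2 kcal/mol. Among the 482 steps counted for this class, the shift has its median at +7.2 kcal/mol; +5.8 kcal/mol to +8.2 kcal/mol holds eight of ten; this step, one of those counted, lies inside that span. On a further step of the class, the class's rule gives its reaction energy at B3LYP-D3(BJ)/def2-TZVP as the one at B3LYP-D3(BJ)/def2-SVP plus 7.2 kcal/mol, usually to within 1.4 kcal/mol, as far as that span reaches from the median; the margin is on the shift between the two levels alone, not on how accurate either level is. On this step -77.7 kcal/mol plus 7.2 kcal/mol gives -70.5 kcal/mol, which is the value computed at B3LYP-D3(BJ)/def2-TZVP to the tenth.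

How often such an estimate holds was counted on some computed cases of the class; for further cases it may hold less often.

On the same geometries the more reliable ωB97M-V/def2-TZVP gives this step a reaction energy of -82.7 kcal/mol.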